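`Br[C:9]#[N+:2][O-:8].c1cc([C:5]2=[CH:4]CCC2)ccn1`

Five atoms make up the ring in which the bonds change: C9, N2 and O8 of one reactant, C4 and C5 of the other. The reaction as drawn is `Br[C:9]#[N+:2][O-:8].c1cc([C:5]2=[CH:4]CCC2)ccn1>>Br[C:9]1=[N:2][O:8][C@@H:4]2CCC[C@:5]12c1ccncc1`. The step drawn here, read from left to right, is a 1,3-dipolar cycloaddition of a nitrile oxide to an alkene. In `[O-:8][N+:2]#[C:9]Br`, C9 carries the bromine and is triply bonded to N2, which is singly bonded to O8; N2 bears a formal positive charge and O8 a formal negative one. In `[CH:4]1=[C:5](c2ccncc2)CCC1`, C4 and C5 are the two carbons of the double bond in the carbocycle; C5 bears the pyridine ring and C4 a hydrogen.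

Two bonds form, C9-C5 and O8-C4, and they close the new ring. C5-C4 drops to a single bond. C9-N2 is drawn triple on the left and double on the right, while O8-N2 is drawn single on both sides. The bromine stays on C9 in the drawing, and the pyridine ring stays on C5. C5 thereby becomes a carbon bonded to C9, C4, the pyridine ring and a methylene of the carbocycle, and C4 is bonded to O8, C5, a methylene and its hydrogen. In the product `BrC1=NO[C@@H]2CCC[C@]12c1ccncc1` no formal charge remains. That product has a five-membered ring holding one oxygen and one nitrogen, fused to the five-membered carbocycle.

Here the level is B3LYP-D3(BJ)/def2-SVP in the gas phase, energies are told in electronic energy and a barrier is measured from the complex of the two partners, save where something else is named. By bond order is meant the Wiberg bond order in the IAO basis, by charge the IAO charge. The path runs in one stage.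

Where does the transition state lie? The transition state lies at 28% of the stretch of the path in which the bonds change. The bonds to look at there are C9-C5 and O8-C4. 28% of the way along the stretch of the path in which the bonds change, the electronic energy at B3LYP-D3(BJ)/def2-SVP in the gas phase lies 11.4 kcal/mol above the complex of the two partners; C9-C5 measures 2.30 Å (bond order 0.23), O8-C4 measures 2.33 Å (0.21). How high is the barrier? The saddle point carries an 11.4 kcal/mol barrier above the complex of the two partners, in electronic energy at B3LYP-D3(BJ)/def2-SVP in the gas phase. Beside it stands a 14.2 kcal/mol barrier above the complex of the two partners, in electronic energy at ωB97M-V/def2-TZVP//B3LYP-D3(BJ)/def2-SVP in the gas phase. How far have the two forming bonds come at the transition state? The two forming bonds have made 24% of their change in bond order at the transition state, on average: by that measure (under 40% early, over 60% late) it is early; where it lies on the way, in per cent of the stretch, is another measure.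

Then the atoms to look at are again C9 and C5, and O8 and C4. 95% of the way along the stretch of the path in which the bonds change, the electronic energy at B3LYP-D3(BJ)/def2-SVP in the gas phase lies 31.5 kcal/mol below the complex of the two partners; C9-C5 measures 1.61 Å (bond order 0.91), O8-C4 measures 1.64 Å (0.82). From the point at 95% of that stretch the energy has 10.6 kcal/mol yet to fall to the minimum at the product end of the path. The calculation gives a -42.1 kcal/mol reaction energy between the minima at the two ends of the path, in electronic energy at B3LYP-D3(BJ)/def2-SVP in the gas phase. With the geometries unchanged, a better level, ωB97M-V/def2-TZVP, gives this step a reaction energy of -52.2 kcal/mol.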